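A: Start with the drawings, `CC[C@@:4]1(c2ccc(Cl)cc2)[CH2:1][C:2](=O)[O:8]1` and `CC[C@@:4]1(C2CCCC2)[CH2:1][C:2](=O)[O:8]1`. Each is a four-membered ring of C1, C2, O8 and C4. C1 is a methylene, C2 is the carbonyl carbon, and C4 is a quaternary carbon that carries an ethyl group plus the group that varies.

B: And that group?

A: It is 4-chlorophenyl in one member and cyclopentyl in the other, and nothing else differs. The ethyl group stands on C4 in both.

B: Where does the ring open?

A: C1-C2 breaks and C4-O8 breaks, which leaves an alkene and carbon dioxide. C1-C4 rises to a double bond in the alkene, and O8-C2 rises to a double bond in carbon dioxide. The varied group stands directly on C4, an atom that loses its bond to the ring oxygen.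

B: What would someone holding only the structures have said?

A: The forecaster reasoned that positive charge would build up on C4 in the transition state. Any group able to support that charge should lower the barrier. An aryl ring could spread the charge over its pi system by conjugation, and the forecaster judged that the para chlorine would weaken this only mildly. A cyclopentyl group should give weaker support. The forecaster expected the 4-chlorophenyl member to have the lower barrier, and it guessed a definite size for the gap. Unless something else is named, an energy here is an electronic energy at ωB97M-V/def2-TZVP on geometries from B3LYP-D3(BJ)/def2-SVP in the gas phase, and a barrier is counted from the reactant at its lowest located minimum. On the direction of the effect, the blind forecast that the 4-chlorophenyl member would have the lower barrier does not hold: the barrier in electronic energy above the reactant at its lowest located minimum at ωB97M-V/def2-TZVP//B3LYP-D3(BJ)/def2-SVP in the gas phase for the 4-chlorophenyl member, 38.5 kcal/mol, is higher than that for the cyclopentyl member, 36.6 kcal/mol.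

B: How wide is the gap, then?

A: The barrier in electronic energy above the reactant at its lowest located minimum at ωB97M-V/def2-TZVP//B3LYP-D3(BJ)/def2-SVP in the gas phase of the 4-chlorophenyl member lies 1.9 kcal/mol above that of the cyclopentyl member. The blind forecast of 4.0 kcal/mol for the gap by which the 4-chlorophenyl member would lie below the other, both barriers taken in electronic energy above the reactant at its lowest located minimum at ωB97M-V/def2-TZVP//B3LYP-D3(BJ)/def2-SVP in the gas phase, came out 5.9 kcal/mol too large.

B: Now the transition states. The group sits on C4. What happens to C4-O8 in each member?

A: Bond orders are Wiberg bond orders in the IAO basis, at B3LYP-D3(BJ)/def2-SVP. The two members are about the same in the mean share of their change in bond order that the two breaking bonds have made and the share of its change in bond order that C4-O8 has made, all at the transition state.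

B: And C1-C2, the other bond that breaks?

A: The share of its change in bond order that C1-C2 has made at the transition state of the cyclopentyl member, 36%, is larger than that at the transition state of the 4-chlorophenyl member, 29%.

B: Which of the two bonds has come further in each member?

A: At the transition state of the 4-chlorophenyl member, C4-O8 is further along than C1-C2, and at the transition state of the cyclopentyl member, C4-O8 is further along than C1-C2.

B: How evenly do the two bonds change?

A: The synchronicity at the transition state of the cyclopentyl member, 0.61, is larger than that at the transition state of the 4-chlorophenyl member, 0.52. Along the path, the transition state is central in both members.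

B: Where does the step end?

A: With the alkene and carbon dioxide apart, the reaction energy in electronic energy between the separate, relaxed molecules of the two sides at ωB97M-V/def2-TZVP//B3LYP-D3(BJ)/def2-SVP in the gas phase for the cyclopentyl member, -3.7 kcal/mol, is higher than that for the 4-chlorophenyl member, -6.2 kcal/mol.

B: One last look: what are the barriers from the method that supplied the geometries?

A: The barrier in electronic energy above the reactant at its lowest located minimum at B3LYP-D3(BJ)/def2-SVP in the gas phase for the cyclopentyl member, 31.9 kcal/mol, and that for the 4-chlorophenyl member, 31.6 kcal/mol, are about the same.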